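`[CH:1]#[N+:7][O-:9].CC[C:6](C(=O)OC)=[CH2:5]`

C1 of the first reactant, `[CH:1]#[N+:7][O-:9]`, carries one hydrogen and no other group. It is joined by a triple bond to N7, which bears a positive formal charge, and N7 is joined in turn to O9, which bears a negative formal charge. These three atoms form a chain with C1 at one end and O9 at the other. The second reactant, `CC[C:6](C(=O)OC)=[CH2:5]`, has its carbon-carbon double bond between C5 and C6. C5 is a methylene end with two hydrogens and no other group. C6 bears no hydrogen and carries two groups: an ethyl group and a methyl ester group, the ester being attached to C6 through its carbonyl carbon. The two reactants join end to end: C1 of the first bonds to C6 of the second, and O9 of the first bonds to C5 of the second. In the same step, the new bonds C1-C6 and O9-C5 form, C1-N7 drops to a double bond, and C6-C5 drops to a single bond. The product is `CC[C@:6]1(C(=O)OC)[CH:1]=[N:7][O:9][CH2:5]1`. Its ring has five atoms, and going round it one meets C1, N7, O9, C5 and C6, then C1 again. The hydrogen of the first reactant stays on C1. N7 and O9 remain bonded to each other and carry no formal charge in the product. C5 keeps its two hydrogens as the ring methylene between O9 and C6. The ethyl group and the methyl ester group both stay on C6, which now has four different substituents and is a stereocentre, drawn with one configuration; neither reactant has a stereocentre.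

This reaction's class has a card, which rests on 48 reactions of our own computing; each is, as drawn, a 1,3-dipolar cycloaddition of a nitrile oxide to an alkene, and has a path that joins its two ends; all of them are computed here along the path that bonds the substituted carbon of the alkene to the carbon end of the dipole, pair a nitrile oxide with a 1,1-disubstituted alkene, and vary in the group on the nitrile oxide's carbon and in the group on the acrylate carbon that bears the ester. The level is ωB97M-V/def2-TZVP//B3LYP-D3(BJ)/def2-SVP in the gas phase, the energies are electronic, and a barrier counts from the separated molecules. On the card the middle eight tenths of the barriers run from 9.2 kcal/mol to 14.7 kcal/mol, around a median of 11.9 kcal/mol. As an estimate for a member left out, the median of the others has a mean absolute error of 1.8 kcal/mol; for 58% of the members it lies within two kcal/mol. Left out in its turn, this reaction is given 11.8 kcal/mol. The calculation gives a barrier of 13.9 kcal/mol. This barrier lies inside the span in which eight of ten of the card's barriers lie. The estimate is 2.1 kcal/mol too low; this miss is about as large as the card's mean error, 1.8 kcal/mol. At the saddle point, for C1-C6 the card's middle eight tenths run from 2.20 Å to 2.29 Å, the card's estimate is 2.24 Å, the calculated length 2.21 Å; for O9-C5 the card's middle eight tenths run from 2.11 Å to 2.25 Å, the card's estimate is 2.20 Å, the calculated length 2.25 Å. Judged by how far the bond changes have come, the transition state is early.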